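The alkene `COC(=O)O[C:8]1=[CH:6]CCCC1` has two different carbons at its double bond. C8 bears the oxygen of the methoxycarbonyloxy group, while C6, at the other end of the double bond, bears one hydrogen. Both carbons belong to a ring of six atoms. The other molecule, `[N-:4]=[N+:3]=[O:5]`, is a chain of three atoms with N3 in the middle. N3 carries a formal positive charge, the terminal N4 a formal negative charge, and the terminal O5 no formal charge.

In how many ways can these two molecules meet? Each end of the chain must bond to one carbon of the double bond, and that allows two pairings. One pairing runs `[N-:4]=[N+:3]=[O:5].COC(=O)O[C:8]1=[CH:6]CCCC1>>COC(=O)O[C@@:8]12CCCC[C@@H:6]1[O:5][N:3]=[N:4]2`. Here O5-C6 and N4-C8 form, and the carbon with the methoxycarbonyloxy group ends up at nitrogen. The other pairing runs `[N-:4]=[N+:3]=[O:5].COC(=O)O[C:8]1=[CH:6]CCCC1>>COC(=O)O[C@@:8]12CCCC[C@@H:6]1[N:4]=[N:3][O:5]2`. Here O5-C8 and N4-C6 form, and that same carbon ends up at oxygen. Two bonds form on either path, and C6-C8 and O5-N3 each drop to a single bond. At the transition state of either path, the reacting atoms form a ring of five atoms.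

Which pairing should have the lower barrier, judging from the structures alone? The forecaster reasoned that electrons would flow from the alkene into the weak, electron-poor dipole. The forecaster reasoned that the oxygen on C8 would push density onto C6, which would make C6 the leading carbon. It reasoned that N4 would be the softer terminus and the better acceptor, while O5 would be a poorer partner for the leading bond. The forecaster thought that two oxygens on one carbon would stabilise the approach. The forecaster expected that the methoxycarbonyloxy-bearing carbon at oxygen path would have the lower barrier. The forecaster judged that the gap between the paths would be clear, and it reasoned that two imperfect pairings would keep that gap in bounds.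

What follows is electronic energy at ωB97M-V/def2-TZVP on geometries from B3LYP-D3(BJ)/def2-SVP in the gas phase, with each barrier counted from the separated molecules, wherever nothing else is named. On the order of the two barriers, the blind forecast that the methoxycarbonyloxy-bearing carbon at oxygen path would have the lower barrier holds: the barrier in electronic energy above the separated molecules at ωB97M-V/def2-TZVP//B3LYP-D3(BJ)/def2-SVP in the gas phase on the methoxycarbonyloxy-bearing carbon at oxygen path, 31.1 kcal/mol, is lower than that on the methoxycarbonyloxy-bearing carbon at nitrogen path, 32.5 kcal/mol. The blind forecast of 5.0 kcal/mol for the gap by which the methoxycarbonyloxy-bearing carbon at oxygen path would lie below the other, both barriers taken in electronic energy above the separated molecules at ωB97M-V/def2-TZVP//B3LYP-D3(BJ)/def2-SVP in the gas phase, came out 3.6 kcal/mol too large.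

How far have the new bonds come at each transition state? The bond orders are of Wiberg's kind, in the IAO basis, at B3LYP-D3(BJ)/def2-SVP. On the path that joins N4 to C8, the geometry has O5-C6 at 2.08 Å and N4-C8 at 2.00 Å at the transition state of the methoxycarbonyloxy-bearing carbon at nitrogen path. O5-C6 stands at 38% of its change in bond order, and N4-C8 stands at 45% of its change in bond order. On the path that joins N4 to C6, the geometry has O5-C8 at 2.15 Å and N4-C6 at 1.96 Å at the transition state of the methoxycarbonyloxy-bearing carbon at oxygen path. O5-C8 stands at 30% of its change in bond order, and N4-C6 stands at 48% of its change in bond order.

Where do the two barriers leave the pair of paths? The methoxycarbonyloxy-bearing carbon at oxygen path is favoured over the methoxycarbonyloxy-bearing carbon at nitrogen path, of the paths computed. In numbers, the barrier in electronic energy above the separated molecules at ωB97M-V/def2-TZVP//B3LYP-D3(BJ)/def2-SVP in the gas phase of the methoxycarbonyloxy-bearing carbon at oxygen path lies 1.4 kcal/mol below that of the methoxycarbonyloxy-bearing carbon at nitrogen path.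

Where along its own path does each transition state stand? The transition state of the methoxycarbonyloxy-bearing carbon at nitrogen path is central, and the transition state of the methoxycarbonyloxy-bearing carbon at oxygen path is early. Within the second of these, which new bond has come further? N4-C6 is further along than O5-C8 at the transition state of the methoxycarbonyloxy-bearing carbon at oxygen path.

What do the two paths end in? One closes the ring `COC(=O)O[C@@:8]12CCCC[C@@H:6]1[O:5][N:3]=[N:4]2`, with N4 on C8. The other closes the ring `COC(=O)O[C@@:8]12CCCC[C@@H:6]1[N:4]=[N:3][O:5]2`, with O5 on C8. Both rings hold five atoms, and the two differ in the atom that the carbonate-bearing carbon carries. The reaction energy in electronic energy between the separate, relaxed molecules of the two sides at ωB97M-V/def2-TZVP//B3LYP-D3(BJ)/def2-SVP in the gas phase on the methoxycarbonyloxy-bearing carbon at nitrogen path, -12.3 kcal/mol, is higher than that on the methoxycarbonyloxy-bearing carbon at oxygen path, -16.7 kcal/mol.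

How does the same pair of barriers look at the level used for the geometries? The barrier in electronic energy above the separated molecules at B3LYP-D3(BJ)/def2-SVP in the gas phase on the methoxycarbonyloxy-bearing carbon at oxygen path, 24.9 kcal/mol, is lower than that on the methoxycarbonyloxy-bearing carbon at nitrogen path, 26.8 kcal/mol.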